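The question is what the step `[H]/N=C\[C@H:8]1[C-:9](C)[N+:7]1=[CH2:3]>>[H]/N=C\[CH:8]=[C:9](/C)[N:7]=[CH2:3]` does to its bonds and what correction its barrier carries. As drawn, C8 carries a hydrogen and an imine group attached through its carbon, C9 carries a methyl group, and N7 carries a methylene end, C3, by a double bond.

The bonds that change in this step: a carbon-nitrogen bond breaks and a carbon-carbon single bond becomes a double bond; the members of its class, steps that start from one molecule, drawn from a public data set and recomputed here, share this pattern. The sorting looks at the changing bonds and at which of them share an atom, at nothing beyond in the molecule; the members hold up to 10 non-hydrogen atoms.

The reactant is a single molecule built around a three-membered ring of N7, C8 and C9. Its two formal charges both stand in that ring, a positive charge on N7 and a negative charge on the neighbouring C9. N7 has no hydrogen; its bonds go to C8, C9 and C3. C9 also has no hydrogen; its bonds go to C8, N7 and the methyl carbon. C8 is the ring's one carbon with a hydrogen, and it is drawn as a stereocentre. The step breaks C8-N7, and the ring opens at that bond. C9-C8 rises to a double bond. The product is an open chain with no formal charges. Its new double bond joins C8, which now bears the hydrogen and the imine group, to C9, which bears the methyl group and N7. N7 now has only two neighbours, C9 and C3, and C8 is no longer a stereocentre.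

In this class one molecule passes through the saddle point; its barriers here are measured from the minimum at the reactant end of the path, at B3LYP-D3(BJ)/def2-SVP, on that level's own geometries and harmonic frequencies, the gas ideal at 1 atm, 298.15 K. From electronic to Gibbs free energy a barrier adds three changes: zero-point energy, thermal enthalpy, and entropy times minus the temperature. A correction of -1.6 kcal/mol leads from this step's barrier of 8.5 kcal/mol in electronic energy to 6.9 kcal/mol in free energy. A lone molecule gives up neither its translation nor much of its rotation on the way up, so the entropy term stays small: -0.4 kcal/mol. 74 of this class's steps give a median correction of -1.0 kcal/mol; their middle four fifths span -1.6 kcal/mol to -0.5 kcal/mol; the step told here lies at the lower end of that range. The rule to carry over: electronic barrier less 1.0 kcal/mol gives the barrier in free energy, within 0.6 kcal/mol for at least four in five counted steps. Applied here the rule yields 7.5 kcal/mol, the calculation 6.9 kcal/mol; that leaves 0.6 kcal/mol, which is inside the margin.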